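Here is today's step on the board; read it from left to right: `C[C:1]1(C)[C:3](=O)[CH:6]=[C:2]1c1ccc([N+](=O)[O-])cc1>>C[C:1](C)=[C:2](c1ccc([N+](=O)[O-])cc1)[CH:6]=[C:3]=O`. Start with what hangs on the reacting atoms. What sits on C1? Two methyl groups, and with its two ring bonds that makes C1 a quaternary carbon. What sits on C2? A para-nitrophenyl group: a benzene ring with a nitro group opposite its point of attachment. C3 carries the carbonyl oxygen, drawn with a double bond. C6 carries one hydrogen, and it is the sole ring carbon that has one. Now look at the neighbours. C1 stands between C3 and C2, so the carbon with the two methyl groups is bonded both to the carbonyl carbon and to the carbon that bears the aryl group. C6 also stands between C3 and C2, on the other side of the ring. The ring of the reactant has four members, all of them carbon.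

As drawn, from left to right, this step is an electrocyclic ring opening of a cyclobutenone to a vinylketene.

What happens to the bonds? Take them one at a time. C3-C1 breaks. That is the one bond that breaks, and no new link forms between atoms that were apart: every other change runs along atoms that are already bonded. C3-C6 rises to a double bond. C3 now has double bonds to C6 and to its oxygen, and this is the ketene unit of the product. C6-C2 drops to a single bond. C2-C1 rises to a double bond.

What do you have on the right, then? Walk along the open chain from one end. You begin at C1 with its two methyl groups, go by a double bond to C2 with its para-nitrophenyl group, by a single bond to C6 with its hydrogen, by a double bond to C3, and by a double bond to the oxygen. Each group stays on the atom where it began: the methyl groups on C1, the aryl group on C2, the hydrogen on C6, the oxygen on C3. The benzene ring and the nitro group are drawn the same on both sides.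

So how far has C3-C1 come at the saddle point, and where does this step stand among its like?

A bond's progress is the share made of its change in Wiberg bond order from end to end of the path; the energies, electronic, in the gas phase, at B3LYP-D3(BJ)/def2-SVP, count from the minimum at the reactant end of the path. The step has a barrier of 27.6 kcal/mol and a reaction energy of +0.9 kcal/mol. The saddle point has C3-C1 at 2.10 Å (bond order 0.39). 59%: so far the breaking bond has come at the saddle point; over 632 steps of the class, computed alike, the median is 59%, and the middle eight tenths run from 56% to 63%: this step lies inside that span. These steps split at their median reaction energy, -1.5 kcal/mol: the half with the lower reaction energies has its saddle points at a median of 58%, the other half at 60%: in this class the bonds have come less far at the saddle points of the steps with the lower reaction energies; this step is of the half with the higher reaction energies. Three classes, computed alike and ordered by their median reaction energies, each with that median and, behind it, the median of how far the bonds have come at its saddle points: a loss of carbon dioxide from a dioxazolone to an isocyanate (the Lossen type), 65 steps: -46.0 kcal/mol, 45%; a cycloreversion of a primary ozonide to a carbonyl oxide and a carbonyl compound, 32 steps: -10.1 kcal/mol, 54%; this step's class, 632 steps: -1.5 kcal/mol, 59%. In this step's class the bonds have come within 4 points of the class's median in eight of ten or more of the steps: so much to allow for on a next step of the class; less far the lower that next step's reaction energy.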